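Start with the ring of the reacting atoms at the saddle point, four atoms that hold every bond change of this step, and read them off the drawing: `C#C/[C:5](=[N:7]/[CH3:4])[N:1](C)C>>C#C[C:5]#[N:7].C[N:1](C)[CH3:4]`. A carbon-nitrogen bond forms, two carbon-nitrogen bonds break and a carbon-nitrogen double bond becomes a triple bond: this pattern the step shares with the other members of its class, steps that start from one molecule, all from a public data set, all recomputed at one level. For the class it counts which bonds change and which of them share an atom, nothing else in the molecule; no member has more than 9 non-hydrogen atoms.

Which four atoms are they? You have C4, N1, C5 and N7. Now look at the reactant, `C#C/[C:5](=[N:7]/[CH3:4])[N:1](C)C`, and begin at C5. What does C5 carry? It carries an ethynyl group, a double bond to N7 and a single bond to N1. N1 is the nitrogen of a dimethylamino group: besides C5 it bears two methyl groups. N7 is the imine nitrogen, and it bears C4, a methyl carbon with three hydrogens. In the drawing a chain runs N1, C5, N7, C4, and its two ends, N1 and C4, have no bond to each other.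

Which bonds change? Two break: C4-N7, between the methyl carbon and the imine nitrogen, and N1-C5, between the amino nitrogen and C5. One forms: C4-N1, which gives the methyl carbon its new partner. C5-N7 rises to a triple bond.

What do you have at the end? The one molecule has become two. On one side stands `C#C[C:5]#[N:7]`: new in it is the cyano group, with N7 bearing C5 alone. On the other side stands `C[N:1](C)[CH3:4]`, trimethylamine: new in it is the third methyl group on N1.

One level throughout, B3LYP-D3(BJ)/def2-SVP, geometries and harmonic frequencies included; 298.15 K, an ideal gas at 1 atm; in this class one molecule passes through the saddle point; each barrier is taken from the minimum at the reactant end of the path. Three terms lead from the electronic barrier to the free energy of activation: zero-point energy, thermal enthalpy, and minus the temperature times the entropy, each as a change. This step's barrier is 80.6 kcal/mol in electronic energy and 77.9 kcal/mol in free energy: a correction of -2.7 kcal/mol. -0.1 kcal/mol is the entropy term by itself: translation and nearly all rotation of the single molecule carry through to the saddle point unchanged. Counted over 36 of the class's steps, the correction has a median of -1.9 kcal/mol; the middle four fifths reach from -2.9 kcal/mol to -1.0 kcal/mol; the step told here lies inside that range. With 1.9 kcal/mol taken off, the electronic barrier met the barrier in free energy within 1.0 kcal/mol in at least four of five counted steps; the same serves for a further step of the class. For this step the median correction gives 78.7 kcal/mol, the computed barrier 77.9 kcal/mol: a gap of 0.8 kcal/mol, inside the margin.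

How often such an estimate holds was counted on some computed cases of the class; for further cases it may hold less often.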